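`[H]/[N:4]=[C:5](\N)[CH2:6][CH:1](C)[NH:8]C`

The forecaster thought first of one hydrogen, H8 on the amine nitrogen N8, and of the nitrogen N4 that could take it up. The step as drawn is `[H]/[N:4]=[C:5](\N)[CH2:6][CH:1](C)[NH:8]C>>N[C:5]([NH2:4])=[CH2:6].C/[N:8]=[CH:1]/C`. Start with the drawing. N8 carries H8 and a methyl group and is joined to C1, which also bears a methyl group. C1 is joined to the methylene carbon C6, and C6 is joined to C5, which carries an amino group and a double bond to N4. On the product side there are two molecules, so the chain has to come apart between C1 and C6. N4-H8 forms, while N8-H8 and C1-C6 break. C1-N8 rises to a double bond, C5-C6 rises to a double bond, and C5-N4 drops to a single bond.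

The forecaster pictured these changes running through one ring of six atoms. It reasoned that the N-H bond at N8 would give up its hydrogen more readily than a carbon-hydrogen bond. It argued that the amino group on C5 should make N4 a good acceptor for that hydrogen. The forecaster judged that the step would be uphill overall. It reasoned that a plain carbon-carbon bond should be costly to break. The forecaster concluded that these costs would outweigh that help. It reasoned that C1-C6 would have to be largely broken before the new double bonds were complete. The forecaster expected a stretched C1-C6 at the saddle point, with H8 roughly midway between N8 and N4. The forecaster concluded that the transition state would be central.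

Now the calculation, starting with the two bonds that share the moving hydrogen. The optimised reactant has N8-H8 measuring 1.02 Å at the reactant end of the path. The saddle point has N8-H8 measuring 1.44 Å at the transition state. The forecast of 1.30 Å for N8-H8 is 0.14 Å shorter than the calculated value. On the receiving nitrogen, the saddle point has N4-H8 measuring 1.18 Å, and the product end of the path has N4-H8 measuring 1.02 Å at the product end of the path.

The carbon-carbon bond comes next. In the reactant, the optimised structure shows C1-C6 measuring 1.56 Å at the reactant end of the path. The saddle-point structure shows C1-C6 measuring 2.06 Å at the transition state. The forecast of 2.15 Å for C1-C6 is 0.09 Å longer than the calculated value and counts as a hit.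

How high is the climb to that structure? What follows is electronic energy at ωB97M-V/def2-TZVP on geometries from B3LYP-D3(BJ)/def2-SVP in the gas phase wherever nothing else is named, with each barrier counted from the minimum at the reactant end of the path. On the geometries optimised at B3LYP-D3(BJ)/def2-SVP, the saddle point's and those of the minima on both sides, the barrier in electronic energy above the minimum at the reactant end of the path in the gas phase comes to 35.8 kcal/mol at B3LYP-D3(BJ)/def2-SVP, 40.2 kcal/mol at M06-2X/def2-TZVP and 41.8 kcal/mol at ωB97M-V/def2-TZVP. The blind forecast of 36.0 kcal/mol for the barrier in electronic energy above the minimum at the reactant end of the path at ωB97M-V/def2-TZVP//B3LYP-D3(BJ)/def2-SVP in the gas phase lies 5.8 kcal/mol under the calculated value. Across the whole step, the calculation gives an 18.1 kcal/mol reaction energy in electronic energy between the minima at the two ends of the path at ωB97M-V/def2-TZVP//B3LYP-D3(BJ)/def2-SVP in the gas phase.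

That leaves the look of the saddle point, and for this a chemist wants bond orders and charges. The bond orders are of Wiberg's kind, in the IAO basis and the charges are IAO charges, at B3LYP-D3(BJ)/def2-SVP. The two bonds to H8 carry a bond order of 0.57 for N4-H8 at the transition state and a bond order of 0.33 for N8-H8. The breaking carbon-carbon bond carries a bond order of 0.48 for C1-C6. The other three bonds of the ring carry a bond order of 1.42 for C1-N8, a bond order of 1.27 for C5-C6 and a bond order of 1.37 for C5-N4. Among the charges, the methylene carbon has -0.28 e on C6 at the reactant end of the path and -0.41 e on C6 at the transition state.

Along the path the bonds change in one stage, and along the path N8-H8 and N4-H8 change together. The calculation also gives a synchronicity of 0.91 at the transition state. N8-H8 stands at 68% of its change in bond order at the transition state, and N4-H8 stands at 66% of its change in bond order. C1-C6 stands at 50% of its change in bond order. The three forming and breaking bonds have made 61% of their change in bond order on average. The blind forecast that the transition state would be central does not hold: the saddle point is late.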